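`F[C:1]F.CC(C)(C)[CH:8]=[C:4](C)C`

Which bonds have to be made, and which broken, between C1, C4 and C8? Take the step as drawn: `F[C:1]F.CC(C)(C)[CH:8]=[C:4](C)C>>CC(C)(C)[C@H:8]1[C:1](F)(F)[C:4]1(C)C`. The step drawn here, read from left to right, is an addition of a singlet carbene to an alkene (cyclopropanation).

Two bonds have to be made, C1-C4 and C1-C8, and you find both by looking for the labels that stand in the ring on the right. And what has to be broken? No bond goes outright: C4-C8 drops to a single bond.

How many molecules do you count on each side? Two on the left, one on the right. The first on the left is `F[C:1]F`, the carbene: a lone carbon, C1, with two fluorine atoms and two bonds in all. The second is `CC(C)(C)[CH:8]=[C:4](C)C`, the alkene, and its double bond is C4-C8. What sits at those two alkene carbons? C8 carries one hydrogen and a tert-butyl group, while C4 carries two methyl groups, so the new bonds from C1 reach two differently substituted carbons.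

On the right stands `CC(C)(C)[C@H:8]1[C:1](F)(F)[C:4]1(C)C`. It is a cyclopropane, a three-membered ring. Where is the stereocentre? You find it at C8, the one carbon of the ring with four different groups, and the drawing gives it a defined configuration. C1 has its two fluorine atoms and C4 its two methyl groups, so neither of these is a stereocentre.

Both reaction energies are taken between the separate, relaxed molecules of the two sides, the reactant side's energy being taken off the product side's; everything here is at B3LYP-D3(BJ)/def2-SVP in the gas phase, the geometries and harmonic frequencies too; throughout this class two molecules become one. The electronic reaction energy of this step, -56.4 kcal/mol, becomes -52.1 kcal/mol with zero-point energy: the correction amounts to +4.3 kcal/mol. The correction is a change in zero-point energy, the energy that every vibration keeps even at absolute zero: two molecules end as one, so free motion has turned into further vibrations, and the product side holds more zero-point energy. Over 22,029 computed steps of every class in which two molecules become one (up to 28 non-hydrogen atoms), +4.5 kcal/mol is the median correction, and from +3.4 kcal/mol to +5.6 kcal/mol lie four in five; so a step of no known class is estimated by its electronic reaction energy plus 4.5 kcal/mol, with 1.1 kcal/mol as the margin. That margin comes from the classes counted, most of them cycloadditions, and holds less often outside them. Among 134 counted steps of this class the median correction is +4.0 kcal/mol; +3.6 kcal/mol to +4.3 kcal/mol holds four in five; the step told here stands at the upper end of that range. The reaction energy with zero-point energy of a further step of this class is estimated by its electronic reaction energy plus 4.0 kcal/mol, the margin being 0.4 kcal/mol (how far that range reaches from its median); the margins told here describe the correction's spread, not the reaction energy's accuracy. For this step the coarser estimate is -51.9 kcal/mol, the computed value -52.1 kcal/mol: 0.2 kcal/mol away, inside the coarser rule's margin of 1.1 kcal/mol. The class's rule, worked likewise: -56.4 kcal/mol plus 4.0 kcal/mol gives -52.4 kcal/mol, 0.3 kcal/mol from the computed -52.1 kcal/mol, inside the class's margin of 0.4 kcal/mol; here the coarser rule comes nearer.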